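A forecaster working from the drawn structures alone could see the atoms, their connections and the bond that has to form, but could see no energy, no bond length and no saddle point of the calculation. The step as drawn is `Cc1cc(Oc2ccccc2)c[n:1][c:9]1[N:3]=[N+:8]=[N-:2]>>Cc1cc(Oc2ccccc2)c[n:1]2[c:9]1[n:3][n:8][n:2]2`. As drawn, from left to right, this step is an azide-tetrazole ring closure. The reactant carries a six-membered ring with one nitrogen, N1, which is bonded to the ring carbon C9. C9 bears a chain of three nitrogens, N3, N8 and N2, with N2 at its open end. In this chain N8 carries a formal positive charge and N2 a formal negative charge, and the drawn product has neither. A methyl group is attached to the other ring neighbour of C9, and a phenoxy group to the ring carbon two positions from N1. The drawing shows one bond forming, N1-N2, and none breaking. The product has a five-membered ring of four nitrogens and one carbon, fused to the six-membered ring.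

The forecaster reasoned that the lone pair of N1 would form the new bond as the azide chain bent toward it. It judged that the methyl and phenoxy groups would each help this attack mildly through N1, but was probably mistaken about the phenoxy group, which is meta to N1 and mainly withdraws electron density from that nitrogen. It argued that the bending of the chain would be the main cost of reaching the transition state. The forecaster inferred a definite height for the barrier from that cost. The forecaster reasoned that the ring framework would hold N1 and N2 close. It concluded that the transition state would come at an N1-N2 distance short of a full bond and inside van der Waals contact. It thought that the bending of the chain would be only partly developed at that point. It concluded that the transition state would be central.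

Energies come next. Unless the sentence names something else, read every energy as electronic energy at PBE0-D3(BJ)/def2-TZVP on geometries from B3LYP-D3(BJ)/def2-SVP in the gas phase and every barrier as measured from the reactant at its lowest located minimum. The calculation gives the step a barrier of 20.0 kcal/mol above the reactant at its lowest located minimum, in electronic energy at PBE0-D3(BJ)/def2-TZVP//B3LYP-D3(BJ)/def2-SVP in the gas phase. The blind forecast of 19.0 kcal/mol for the barrier in electronic energy above the reactant at its lowest located minimum at PBE0-D3(BJ)/def2-TZVP//B3LYP-D3(BJ)/def2-SVP in the gas phase came out 1.0 kcal/mol too low, which counts as a hit. Between the two ends of the step lies a reaction energy of -5.4 kcal/mol between the reactant and the product, each at its lowest located minimum, in electronic energy at PBE0-D3(BJ)/def2-TZVP//B3LYP-D3(BJ)/def2-SVP in the gas phase. The path runs in one stage.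

Geometry is the next question. The finished ring has N1-N2 at 1.35 Å at the product end of the path. At the saddle point the optimised structure has N1-N2 at 1.98 Å at the transition state. The forecast of 2.05 Å for N1-N2 came out 0.07 Å too long, which counts as a hit.

Then the electrons. By bond order is meant the Wiberg bond order in the IAO basis, by charge the IAO charge, at B3LYP-D3(BJ)/def2-SVP. The charges on the two ends of the new bond start the account: the path starts from N1 with a charge of -0.30 e at the reactant end of the path and reaches N1 with a charge of -0.17 e at the transition state. The other end starts from N2 with a charge of -0.14 e at the reactant end of the path and reaches N2 with a charge of -0.08 e at the transition state. How far have the bonds come at the saddle point? The structure there shows a bond order of 0.45 for N1-N2, beside a bond order of 1.16 for C9-N3 and a bond order of 2.08 for N8-N2. N1-N2 has made 37% of its change in bond order. The blind forecast that the transition state would be central does not hold: the transition state is early.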